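A: Look at this step: `C[C@:7]12[C@H](C3CCC3)C[C@H:9]([CH:8]=[N:1]1)[N:5]=[N:6]2>>C[C:7]1=[N:1][CH:8]=[CH:9]C[C@H]1C1CCC1.[N:5]#[N:6]`. At first sight the forecaster reasoned that dinitrogen leaving with its triple bond should drive the step hard.

B: What kind of step is that?

A: The step drawn here, read from left to right, is a retro-Diels-Alder loss of dinitrogen from the bicyclic adduct of an azine and an alkene.

B: Read the structures for me. Which atoms take part?

A: C7 carries the methyl group and is bonded to N1 and N6. C9 carries one hydrogen and is bonded to C8, N5 and the ring methylene. N5 and N6 form the azo bridge between those two carbons. C7-N6 and N5-C9 break, so dinitrogen departs and a six-membered ring remains. C7-N1 rises to a double bond, C9-C8 rises to a double bond and C8-N1 drops to a single bond.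

B: Did the forecaster treat the two breaking bonds alike?

A: The forecaster thought that they would stretch in the same transition state and that they would differ. The forecaster reasoned that the methyl group and conjugation into the forming C7-N1 double bond should stabilize the electron deficiency developing at C7. To the forecaster, C9 would have only the ring methylene and the forming C9-C8 double bond for support. The forecaster concluded that C7-N6 would run ahead and be somewhat longer at the transition state than N5-C9.

B: And the barrier?

A: The forecaster reasoned that a very exothermic step should have a low barrier. The forecaster pictured a transition state that would resemble the reactant, with the carbon-nitrogen bonds stretched and the azo bond only beginning to shorten. The forecaster judged that the transition state would be early. The forecaster guessed a figure for the barrier and a length for each of the two bonds.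

B: Then to the calculation, geometry before energy. What happens to C7-N6?

A: The calculated path runs from a C7-N6 distance of 1.52 Å at the reactant end of the path to a C7-N6 distance of 1.81 Å at the transition state. The forecast of 2.12 Å for C7-N6 is 0.31 Å longer than the calculated value.

B: And N5-C9?

A: On the same path the optimised structures give an N5-C9 distance of 1.51 Å at the reactant end of the path and an N5-C9 distance of 1.83 Å at the transition state. The forecast of 2.00 Å for N5-C9 is 0.17 Å longer than the calculated value.

B: What does the energy look like from end to end?

A: What follows is electronic energy at PBE0-D3(BJ)/def2-SVP on geometries from B3LYP-D3(BJ)/def2-SVP in the gas phase wherever nothing else is named, with each barrier counted from the reactant at its lowest located minimum. For the overall step the calculation has a reaction energy of -24.1 kcal/mol in electronic energy between the separate, relaxed molecules of the two sides at PBE0-D3(BJ)/def2-SVP//B3LYP-D3(BJ)/def2-SVP in the gas phase.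

B: And the top of the path?

A: The path crosses a 10.5 kcal/mol barrier in electronic energy above the reactant at its lowest located minimum at PBE0-D3(BJ)/def2-SVP//B3LYP-D3(BJ)/def2-SVP in the gas phase. The blind forecast of 18.0 kcal/mol for the barrier in electronic energy above the reactant at its lowest located minimum at PBE0-D3(BJ)/def2-SVP//B3LYP-D3(BJ)/def2-SVP in the gas phase lies 7.5 kcal/mol over the calculated value.

B: How far have the bonds come at that point?

A: By bond order is meant the Wiberg bond order in the IAO basis, by charge the IAO charge, at B3LYP-D3(BJ)/def2-SVP. The structure has a C7-N6 bond order of 0.57 at the transition state and an N5-C9 bond order of 0.57. C7-N6 has covered 38% of the way to its product bond order, and N5-C9 has covered 39% of the way to its product bond order. The two breaking bonds have made 38% of their change in bond order on average.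

B: What about the other bonds on the list?

A: The ring carries a C7-N1 bond order of 1.25, a C9-C8 bond order of 1.24 and a C8-N1 bond order of 1.59. The departing nitrogens show an N6-N5 bond order of 2.33.

B: Do the two breaking bonds keep pace along the path?

A: Along the path the bonds change in one stage, and along the path N5-C9 and C7-N6 change together. At the transition state, N5-C9 and C7-N6 are about equally far along.

B: Now the position of the saddle point.

A: The blind forecast that the transition state would be early holds: the saddle point is early. On the same geometries the more reliable ωB97M-V/def2-TZVP gives this step a reaction energy of -34.8 kcal/mol.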